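Notes to self on the ketene loss from `CC(=O)C1CC1C=O`. What the forecaster could see: the drawn structures, the list of bonds that change, and the questions asked. What it could not see: any number of the calculation. The labelled reaction is `O=CC1C[CH:8]1[C:3](=O)[CH3:4]>>O=CC1C[CH2:8]1.O=[C:3]=[CH2:4]`, and the products are `O=CC1CC1` and `C=C=O`.

Reading the drawing myself. The methyl carbon C4 carries H4 and is bonded to the carbonyl carbon C3. C3 is bonded to C8, a carbon of the three-membered ring. C8-H4 forms, C4-H4 breaks, C8-C3 breaks. In the reactant C4-C3 is drawn single and in the ketene it is drawn double, so C4-C3 rises to a double bond. At the transition state the reacting atoms C4, C3, C8 and H4 form a ring of four atoms.

Now the forecast. The forecaster reasoned that H4 would have poor orbital overlap in so tight a ring, and it expected a very high barrier on that ground. The forecaster thought that C8, with high s character in its exocyclic bonds, should tolerate some carbanion character. It reasoned that the neighbouring ring carbon with the formyl group would add a little inductive help, and that this should bring the barrier somewhat below that of a plain alkyl methyl ketone. For the geometry, the forecaster expected C8-C3 to be strongly stretched, because it thought that carbon-carbon cleavage is the further advanced change in eliminations of this kind. The forecaster pictured H4 as in flight but still somewhat closer to C4, so C4-H4 should be only moderately stretched. The forecaster concluded that the transition state would be late, since it expected the heavy-atom bond largely broken, the C4-C3 unit close to ketene shape and energy-rich products.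

Bond orders (Wiberg, IAO basis) and IAO charges are ours, at B3LYP-D3(BJ)/def2-SVP on the geometries of the RGD1 data set. The saddle point and the energies are that set's own: electronic energies at B3LYP-D3/TZVP in the gas phase, each side as the set optimised it, each molecule on its own. The set assigned the saddle point to this reaction with a trained classifier, and it reports no path followed from it at a DFT level.

Geometry comes before energies in these notes. The optimised saddle point has C8-C3 measuring 1.77 Å at the transition state. On that carbon-carbon distance, the forecast of 2.10 Å for C8-C3 came out 0.33 Å too long. The bond from the methyl carbon to the hydrogen is next, and the structure shows C4-H4 measuring 1.65 Å. The forecast of 1.35 Å for C4-H4 came out 0.30 Å too short. For where H4 sits between its two carbons: C8-H4 at the transition state, 1.34 Å, is shorter than C4-H4, 1.65 Å. The forecaster's guess that H4 would still be closer to C4 does not hold.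

Bond orders say how much of each bond is there. At the saddle point I find C8-H4 with a bond order of 0.37 at the transition state and C4-C3 with a bond order of 1.37. For the two breaking bonds, the bond order of C8-C3 at the transition state, 0.59, is larger than that of C4-H4, 0.26. Turned into shares of change: C4-H4 has made 73% of its change in bond order at the transition state, and C8-C3 has made 40% of its change in bond order. The forming bond has its own share: C8-H4 has made 39% of its change in bond order. Side by side, at the transition state, C4-H4 is further along than C8-C3, and at the transition state, C8-C3 and C8-H4 are about equally far along. The forecaster's guess that carbon-carbon cleavage would be the further advanced change does not hold. The average is worth keeping in mind: the three forming and breaking bonds have made 51% of their change in bond order on average at the transition state. The calculation also gives a synchronicity of 0.78 at the transition state. As to the position of the saddle point between the two sides, the blind forecast that the transition state would be late does not hold: this is a central transition state.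

Energies to close. Between reactant and products stands a 28.3 kcal/mol reaction energy. The back reaction has a reverse barrier of 59.4 kcal/mol above the separate products. In the forward direction the data set has a barrier above the reactant that comes to 87.7 kcal/mol. Regarding that height, the blind forecast of 87.0 kcal/mol for the barrier came out 0.7 kcal/mol too low, which counts as a hit.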